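The reaction is `FC(F)(F)c1nc(-c2ccccn2)nc(OC[CH:2]=[CH2:7])[c:6]1>>FC(F)(F)c1nc(-c2ccccn2)nc2[c:6]1[CH2:7][CH:2]CO2`. The radical carbon C6 sits in a pyrimidine ring, between the ring carbon that bears the trifluoromethyl group and the ring carbon that bears the allyloxy chain. A pyridyl group stands on the ring carbon between the two ring nitrogens. The chain runs from its oxygen through a methylene group to C2, which is doubly bonded to the terminal carbon C7. The new bond C7-C6 forms, C7-C2 falls to a single bond, and the product is drawn with its radical centre on C2. As drawn, the step is an attack of an aryl radical on an allyl group that closes a six-membered ring.

From the structures, the radical at C6 would be very reactive. The forecaster reasoned that the trifluoromethyl group and the electron-poor diazine ring make this radical more electrophilic, which should lower the barrier a little. The forecaster argued that the short tether must bend to bring the radical orbital to C7, and that this twist should cost some energy. Freezing the rotors of the chain should add a little more in free energy. The forecaster judged that swapping a weak alkene pi bond for a strong sigma bond should make the transition state early, with C7-C6 long there.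

The optimised transition state has C7-C6 measuring 2.31 Å in the transition state. The guess of 2.30 Å for C7-C6 came out 0.01 Å too short. The alkene bond appears as C7-C2 at 1.32 Å at the path's start, C7-C2 at 1.35 Å in the transition structure and C7-C2 at 1.48 Å in the path's last minimum. The ring closure gives a C7-C6 length of 1.51 Å at the product end of the path.

How high is the climb? For the energies, gas-phase free energy (low modes after Grimme, at 298 K and 1 atm) is meant, measured from the minimum at the start of the path. Both energies and geometries were obtained with OrbMol v2 (a neural network potential). The computation yields a barrier of 5.7 kcal/mol. The blind forecast of 8.0 kcal/mol for the barrier came out 2.3 kcal/mol too high. The step closes with a reaction energy that comes to -37.0 kcal/mol from one end of the path to the other. The barrier rests on a single starting conformer. The potential approximates ωB97M-V in def2-TZVPD.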